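In the reactant `CC[C@H:3](C[CH:2]=[O:6])[OH:7]`, C3 bears an ethyl group, the hydrogen H3 and the hydroxyl oxygen O7, which carries H7. One methylene group separates C3 from the aldehyde carbon C2, and C2 holds O6 by a double bond. The product is `CC[C:3](C[CH2:2][OH:6])=[O:7]`, where O7 is a ketone oxygen on C3 and O6 a hydroxyl oxygen on C2. Reading the two drawings against each other, H3 passes from C3 to C2 and H7 passes from O7 to O6. C3-H3 and O7-H7 break, while C2-H3 and O6-H7 form, all in the same step. C3-O7 rises to a double bond and C2-O6 drops to a single bond.

At the saddle point of this step the reacting atoms form a ring of six atoms: C3, H3, C2, O6, H7 and O7. That saddle point and the minima on both sides were optimised at B3LYP-D3(BJ)/def2-SVP; every other level discussed here is a single point on those geometries.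

Two questions stay open. How high is the barrier to this double transfer of hydrogen, and what does the reaction energy come to? And how far does each number differ from one level to the next?

What follows is electronic energy at B3LYP-D3(BJ)/def2-SVP in the gas phase wherever nothing else is named, with each barrier counted from the minimum at the reactant end of the path. For the saddle point as optimised, the calculation gives a barrier in electronic energy above the minimum at the reactant end of the path at B3LYP-D3(BJ)/def2-SVP in the gas phase that comes to 52.6 kcal/mol. The step as a whole comes out with a reaction energy of -4.5 kcal/mol in electronic energy between the minima at the two ends of the path at B3LYP-D3(BJ)/def2-SVP in the gas phase.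

The next level keeps the basis set and leaves off the dispersion term. Its single points yield a barrier in electronic energy above the minimum at the reactant end of the path at B3LYP/def2-SVP//B3LYP-D3(BJ)/def2-SVP in the gas phase that comes to 52.9 kcal/mol. For the step as a whole they yield a reaction energy of -4.7 kcal/mol in electronic energy between the minima at the two ends of the path at B3LYP/def2-SVP//B3LYP-D3(BJ)/def2-SVP in the gas phase. At B3LYP-D3(BJ)/def2-SVP, in electronic energy, the D3(BJ) dispersion term moves the barrier, counted from the minimum at the reactant end of the path, by 0.3 kcal/mol, which counts as about the same.

The last single point changes both the density functional and the basis set. Here the computed climb is a barrier in electronic energy above the minimum at the reactant end of the path at ωB97M-V/def2-TZVP//B3LYP-D3(BJ)/def2-SVP in the gas phase that comes to 55.3 kcal/mol. The step as a whole stands at a reaction energy of -4.2 kcal/mol in electronic energy between the minima at the two ends of the path at ωB97M-V/def2-TZVP//B3LYP-D3(BJ)/def2-SVP in the gas phase. Set against B3LYP-D3(BJ)/def2-SVP, ωB97M-V/def2-TZVP//B3LYP-D3(BJ)/def2-SVP raises the barrier, counted from the minimum at the reactant end of the path, by 2.7 kcal/mol, both in electronic energy in the gas phase.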